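I start with what is drawn: `CC(=O)[CH:1]=[N+:5]=[N-:8].COC(=O)C[C:7]#[CH:3]>>COC(=O)C[C:7]1=[CH:3][C@@H:1](C(C)=O)[N:5]=[N:8]1`. C1 carries one hydrogen and an acetyl group. It is bonded to N5, and N5 to the end nitrogen N8. N5 bears the formal plus charge and N8 the formal minus charge. In the other partner, C3 is the bare alkyne end with its hydrogen. C7 carries a methylene group that leads to the methyl ester. The step drawn here, read from left to right, is a 1,3-dipolar cycloaddition of a diazo compound to an alkyne. Two bonds form: C1-C3 and N8-C7. The product has a five-membered ring with one carbon-carbon double bond and one nitrogen-nitrogen double bond. The acetyl group stays on C1, now a saturated stereocentre.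

What would a forecaster make of this from the structures alone? The forecaster reasoned that conjugation with the acetyl group stabilised the diazo compound and pulled electron density off C1. It reasoned that this would make the dipole a poorer nucleophile toward an alkyne carrying only an alkyl ester chain. The forecaster expected that combination to raise the barrier. The forecaster reasoned that trading two pi bonds for two new sigma bonds would be downhill. It expected three things to temper that gain: the lost conjugation of the acetyl group, the closed ring and the weak nitrogen-nitrogen double bond.

Now I need energies. Unless the sentence names something else, read every energy as electronic energy at ωB97M-V/def2-TZVP on geometries from B3LYP-D3(BJ)/def2-SVP in the gas phase and every barrier as measured from the separated molecules.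

I begin with the bare climb. The calculation finds a 15.4 kcal/mol barrier above the separated molecules, in electronic energy at ωB97M-V/def2-TZVP//B3LYP-D3(BJ)/def2-SVP in the gas phase. The blind forecast of 19.0 kcal/mol for the barrier in electronic energy above the separated molecules at ωB97M-V/def2-TZVP//B3LYP-D3(BJ)/def2-SVP in the gas phase came out 3.6 kcal/mol too high.

Zero-point energy is my next stop. There I write down a 16.7 kcal/mol barrier above the separated molecules, in electronic energy with zero-point energy at ωB97M-V/def2-TZVP//B3LYP-D3(BJ)/def2-SVP in the gas phase.

The enthalpy of activation is the difference in heat content between the transition state and the starting point, with vibrational and thermal energy included. For this step I note a 16.1 kcal/mol barrier above the separated molecules, in enthalpy at ωB97M-V/def2-TZVP//B3LYP-D3(BJ)/def2-SVP in the gas phase.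

Next comes a 30.2 kcal/mol barrier above the separated molecules, in free energy (harmonic, 1 atm) at ωB97M-V/def2-TZVP//B3LYP-D3(BJ)/def2-SVP in the gas phase. Treating the low modes gives a 30.7 kcal/mol barrier above the separated molecules, in free energy (low modes after Grimme, 1 atm) at ωB97M-V/def2-TZVP//B3LYP-D3(BJ)/def2-SVP in the gas phase. Then I change the standard state and reach a 28.8 kcal/mol barrier above the separated molecules, in free energy (low modes after Grimme, 1 M) at ωB97M-V/def2-TZVP//B3LYP-D3(BJ)/def2-SVP in the gas phase. The harmonic counterpart is a 28.3 kcal/mol barrier above the separated molecules, in free energy (harmonic, 1 M) at ωB97M-V/def2-TZVP//B3LYP-D3(BJ)/def2-SVP in the gas phase.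

Now the zero of the count. The two partners can also start from the complex they form. From that minimum I get a 22.3 kcal/mol barrier above the complex of the two partners, in electronic energy at ωB97M-V/def2-TZVP//B3LYP-D3(BJ)/def2-SVP in the gas phase. In the free energy with treated low modes, the same zero gives a 24.5 kcal/mol barrier above the complex of the two partners, in free energy (low modes after Grimme, 1 M) at ωB97M-V/def2-TZVP//B3LYP-D3(BJ)/def2-SVP in the gas phase. Counted from the complex of the two partners the barrier in electronic energy at B3LYP-D3(BJ)/def2-SVP in the gas phase is 9.2 kcal/mol higher than counted from the separated molecules. Keep basis-set superposition in mind: with a double-zeta basis, partners that sit close use each other's basis functions, so the complex and the saddle point both come out a few kcal/mol too low relative to the separated molecules.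

That settles the climb. I turn to where the step leads.

The step shows a reaction energy of -52.2 kcal/mol between the separate, relaxed molecules of the two sides, in electronic energy at ωB97M-V/def2-TZVP//B3LYP-D3(BJ)/def2-SVP in the gas phase. The blind forecast of -42.0 kcal/mol for the reaction energy in electronic energy between the separate, relaxed molecules of the two sides at ωB97M-V/def2-TZVP//B3LYP-D3(BJ)/def2-SVP in the gas phase came out 10.2 kcal/mol too high. The path has a reaction energy of -45.3 kcal/mol between the minima at the two ends of the path, in electronic energy at ωB97M-V/def2-TZVP//B3LYP-D3(BJ)/def2-SVP in the gas phase. I also note a reaction energy of -40.7 kcal/mol between the minima at the two ends of the path, in electronic energy at B3LYP-D3(BJ)/def2-SVP in the gas phase.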